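`CC[C@@:6]1(c2cc(F)cc(F)c2)[CH2:8][C:3](=O)[O:7]1>>CC[C:6](c1cc(F)cc(F)c1)=[O:7].O=[C:3]=[CH2:8]`

`CCC[C@:6]1(CC)[CH2:8][C:3](=O)[O:7]1>>CCC[C:6](CC)=[O:7].O=[C:3]=[CH2:8]`

The two reactions drawn here belong to one class: read from left to right, each is a [2+2] cycloreversion of a beta-lactone to a ketene and a carbonyl compound.

One group separates the two structures: the 3,5-difluorophenyl member carries a 3,5-difluorophenyl ring on C6, and the propyl member carries a propyl chain in that position. This group sits directly on a reacting atom, C6, which is one end of a bond that breaks. An ethyl group stands on C6 in both members, so C6 carries four different groups in each reactant.

Each reactant is a cyclic ester whose ring has four atoms. Around the ring, C6 is bonded to the methylene carbon C8, C8 to the carbonyl carbon C3, C3 to the ring oxygen O7, and O7 back to C6.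

The same two ring bonds are cut in both members: C8-C6 breaks and O7-C3 breaks. No bond between separate atoms forms as drawn. C8-C3 rises to a double bond, and C6-O7 rises to a double bond.

The ring therefore splits into two molecules. One is ketene, made up of C8, C3 and the carbonyl oxygen on C3, and it is the same molecule in both members. The other is a ketone with C6 as its carbonyl carbon and O7 as its oxygen: `CCC(=O)c1cc(F)cc(F)c1` in the 3,5-difluorophenyl member and `CCCC(=O)CC` in the propyl member.

Both kinds of energy are computed on one set of geometries, optimised at B3LYP-D3(BJ)/def2-SVP, with the harmonic frequencies from there; every barrier below is computed at B3LYP-D3(BJ)/def2-SVP in the gas phase; two barriers that lie 1.0 kcal/mol or less apart count as too close to call; either member's barrier starts from the reactant at its lowest located minimum; for the free energies every molecule counts as an ideal gas at 1 atm and 298.15 K.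

The barriers in electronic energy are 49.1 kcal/mol for the 3,5-difluorophenyl member and 51.0 kcal/mol for the propyl member: the two lie 1.9 kcal/mol apart, and the 3,5-difluorophenyl member has the lower barrier.

In free energy the calculation gives 46.0 kcal/mol for the 3,5-difluorophenyl member and 47.6 kcal/mol for the propyl member, a gap of 1.6 kcal/mol with the 3,5-difluorophenyl member as the lower.

The change from electronic energy to free energy moves the 3,5-difluorophenyl member's barrier by -3.1 kcal/mol and the propyl member's by -3.4 kcal/mol; with its sign, as the propyl member's barrier less the 3,5-difluorophenyl member's, the gap reads +1.9 kcal/mol and then +1.6 kcal/mol: a move of 0.3 kcal/mol.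

Among 170 counted pairs that 138 reactions of the class form, 3.4 kcal/mol is the median size of a barrier's move and 0.5 kcal/mol that of a gap's; eight of ten gaps move by 0.8 kcal/mol or less; counted over the 129 pairs whose gap is called in electronic energy: the same order in free energy in 115, the other order in none, too close to call in 14; this pair is among those counted.

When a further pair of the class is taken up, the gap in free energy is estimated as the gap in electronic energy, plus or minus 0.8 kcal/mol in eight cases of ten; against a gap's 0.5 kcal/mol, a barrier's own median move is 3.4 kcal/mol: twice as much or more; what is counted is what the change of the kind of energy does to a pair's gap, not the error of the harmonic treatment.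

With 0.3 kcal/mol, the move of this pair's gap lies within the allowance of 0.8 kcal/mol; the 3,5-difluorophenyl member has the lower barrier in electronic energy and in free energy alike: the order holds.

How often such an estimate holds was counted on some computed cases of the class; for further cases it may hold less often.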